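In the reactant `C=C[C@@H:9]([O:5][CH:8]=[CH2:7])[CH:6]=[CH2:3]` the carbon C9 carries four things: a hydrogen, the ether oxygen O5, the vinyl group that begins at C6 and ends at C3, and a second vinyl group that bears no label. On the other side of O5 stands a third vinyl group, made of C8 and its methylene end C7. Going round from C3 through C6, C9, O5 and C8 to C7 gives a chain of six atoms whose two ends are both methylene carbons. The product `C=C/[CH:9]=[CH:6]/[CH2:3][CH2:7][CH:8]=[O:5]` shows what becomes of this chain. C7-C3 forms. O5-C9 breaks. C8-O5 rises to a double bond and makes the aldehyde group. C9-C6 rises to a double bond and stands next to the unlabelled vinyl group, so the product holds a diene. C7-C8 drops to a single bond, and C6-C3 drops to a single bond. At the transition state the six reacting atoms form a ring with the shape of a boat.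

From the structures alone, the forecaster reasoned that the boat shape should cost something over the usual chair. It thought that the additional vinyl group on C9 would spread out the character that develops there as the ether bond loosens, and that this would take part of that cost away again. The forecaster expected the carbon-oxygen bond to give way while the new carbon-carbon bond was still long, and it held that the vinyl group on C9 would strengthen this tendency. A ring with one bond partly gone and the other scarcely made would, in the forecaster's view, stand midway between the two ends of the path. The forecaster pictured one saddle point, and it expected that the path would hold no resting place.

Two conventions come before the numbers: charges are IAO charges and bond orders are Wiberg bond orders in the IAO basis, and energies are given in electronic energy at B3LYP-D3(BJ)/def2-SVP in the gas phase, unless something else is named, and a barrier is counted from the minimum at the reactant end of the path. The place to look on the way up is the pair of bonds that close and open the ring, and the calculation gives that at 25% of the stretch of the path in which the bonds change the electronic energy at B3LYP-D3(BJ)/def2-SVP in the gas phase is 23.1 kcal/mol above the minimum at the reactant end of the path, with C7-C3 at 2.74 Å (bond order 0.11), O5-C9 at 1.85 Å (0.53). Where does the top of the path lie? The calculation gives that the transition state comes at 38% of the stretch of the path in which the bonds change. On its position, the blind forecast that the transition state would be central holds: judged by how far the bond changes have come, the transition state is central. The height of that top comes out of the calculation as a barrier of 24.6 kcal/mol in electronic energy above the minimum at the reactant end of the path at B3LYP-D3(BJ)/def2-SVP in the gas phase. For the same top the calculation also gives a barrier of 33.8 kcal/mol in electronic energy above the minimum at the reactant end of the path at M06-2X/def2-TZVP//B3LYP-D3(BJ)/def2-SVP in the gas phase. On the height, the blind forecast of 30.0 kcal/mol for the barrier in electronic energy above the minimum at the reactant end of the path at B3LYP-D3(BJ)/def2-SVP in the gas phase came out 5.4 kcal/mol too high.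

Which of the two ring bonds has come further at the top? The calculation gives that O5-C9 is further along than C7-C3 at the transition state. Their midpoints can be located as well: O5-C9 is half changed at 30% of the stretch of the path in which the bonds change, and C7-C3 is half changed at 62% of that stretch. On the sequence, the blind forecast that O5-C9 would change before C7-C3 along the path holds: along the path C7-C3 lags behind O5-C9. On the form of the path, the forecast that the path would run in one stage holds: the path has a single stage. What remains to be looked at is the product end, where the two methylene carbons and the departing oxygen take up their new distances, and there the calculation gives that at 97% of the stretch of the path in which the bonds change the electronic energy at B3LYP-D3(BJ)/def2-SVP in the gas phase is -5.9 kcal/mol above the minimum at the reactant end of the path, with C7-C3 at 1.71 Å (bond order 0.90), O5-C9 at 2.49 Å (0.02).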